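`CC(=O)OC[C:2](=[C:3]=[O:8])[C:6](C)=[O:9].CO[C:4]#[CH:10]>>CO[c:4]1[o:9][c:6](C)[c:2](COC(C)=O)[c:3](=[O:8])[cH:10]1`

`C[C:6](=[O:9])[C:2](c1cccnc1)=[C:3]=[O:8].CO[C:4]#[CH:10]>>CO[c:4]1[o:9][c:6](C)[c:2](-c2cccnc2)[c:3](=[O:8])[cH:10]1`

Taken from left to right as drawn, the one reaction is a [4+2] cycloaddition of an alpha-oxoketene with an alkyne to a 4H-pyran-4-one and so is the other.

One group separates the two reactions: the acetoxymethyl member carries an acetoxymethyl group on C2, and the 3-pyridyl member carries a 3-pyridyl group on that atom. Each left-hand side holds two molecules. One is the alpha-oxoketene, in which C2 is double-bonded to C3, C3 is double-bonded to O8, and C2 is singly bonded to C6, the carbonyl carbon of an acetyl group with O9 as its oxygen. The other is a terminal alkyne with the triple bond C4-C10, a methoxy group on C4 and a hydrogen on C10. Each right-hand side holds one molecule with a six-membered ring. That ring runs through C2, C3, C10, C4, O9 and C6.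

The right-hand side has two new bonds, O9-C4 and C3-C10, and no link between two atoms is gone. O9-C6 drops to a single bond, C2-C3 drops to a single bond, and C6-C2 rises to a double bond. C4-C10, a triple bond on the left, is a double bond on the right.

The changed group is bonded to C2 on both sides, and C2 is an atom whose bonds change. In the ring, C2 stands between C3 and C6. In the acetoxymethyl member, a methylene carbon is attached to C2, and the ester oxygen and its acetyl group stand further off. In the 3-pyridyl member, a carbon of the pyridine ring is attached to C2, and the ring nitrogen stands further off.

The reaction energies compared come from the single level B3LYP-D3(BJ)/def2-SVP, for the gas phase; two reaction energies within 1.0 kcal/mol of each other are too close to call; otherwise the more negative one is named as the lower; the structures of reactants and products were optimised once, at B3LYP-D3(BJ)/def2-SVP, and their harmonic frequencies come from that level too; either member's reaction energy is a difference between the separate, relaxed molecules of the two sides: right-hand side less left-hand side; in the free energies the temperature is 298.15 K and each molecule is an ideal gas at 1 atm; a product that is one molecule has less free motion than the two reactants had, and only the free energy counts that loss of entropy.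

In electronic energy the acetoxymethyl member shows a reaction energy of -74.7 kcal/mol, the 3-pyridyl member one of -76.9 kcal/mol, so that the 3-pyridyl member lies 2.2 kcal/mol lower.

The acetoxymethyl member's reaction energy in free energy amounts to -55.7 kcal/mol, the 3-pyridyl member's to -56.5 kcal/mol; with a difference of 0.8 kcal/mol no lower member is named.

The difference, the 3-pyridyl member's reaction energy less the acetoxymethyl member's, is what a formal exchange would cost or give: the 3-pyridyl member's reaction forwards together with the acetoxymethyl member's backwards.

As the kind of energy changes, the acetoxymethyl member's reaction energy shifts by +19.0 kcal/mol, the 3-pyridyl member's by +20.4 kcal/mol; the difference was -2.2 kcal/mol and becomes -0.8 kcal/mol: a change of 1.4 kcal/mol.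

For this class the count runs over 333 pairs, which draw on 229 reactions: by size, reaction energies shift by 18.8 kcal/mol in the median and differences change by 0.5 kcal/mol; eight in ten differences change by no more than 1.1 kcal/mol; a lower member is named in electronic energy in 217 pairs; in free energy that member stays lower in 201, gives way in none, and the call is too close in 16; that count includes this pair.

For a pair of the class that was not counted, the difference in electronic energy serves as the estimate in free energy, to within 1.1 kcal/mol eight times out of ten; of the 217 ranked pairs the ranking survives in 201; single reaction energies are shifted at least twice as much, 18.8 kcal/mol against 0.5 kcal/mol in the median; agreement between the two settings is counted; the accuracy of the harmonic treatment is a separate matter.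

This pair's own difference changes by 1.4 kcal/mol between the two settings, outside the rule's 1.1 kcal/mol; the 3-pyridyl member lies lower in electronic energy, while in free energy no lower member can be named.

How often such an estimate holds was counted on some computed cases of the class; for further cases it may hold less often.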